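The forecaster could see the structures, the bonds that change, the level and the medium. It could see no energy, no length and no charge of the calculation. The drawing in front of it was this: `CO[C:9]([CH:2]=[CH2:4])=[CH2:7].O=C1C=C(Cl)C(=O)[CH:8]=[CH:6]1>>CO[C:9]1=[CH:2][CH2:4][C@H:8]2C(=O)C(Cl)=CC(=O)[C@H:6]2[CH2:7]1`. As drawn, from left to right, this step is a Diels-Alder reaction. Partner A is `[CH2:4]=[CH:2][C:9](=[CH2:7])OC`, which bears C2, C4, C7 and C9, and partner B is `O=C1[CH:6]=[CH:8]C(=O)C(Cl)=C1`, which bears C6 and C8.

What does the drawing say by itself? C7 and C4 are the two ends of the four-carbon chain of partner A, and the methoxy group stands on C9, which is bonded to C7. In partner B, C6 and C8 are joined by the ring double bond that carries no chlorine. The chlorine atom stands on the other ring double bond, and two carbonyl groups complete the ring. Two bonds form, C4-C8 and C7-C6, and a six-membered ring closes through C2 and C9. C2-C9 rises to a double bond, while C4-C2, C9-C7 and C8-C6 each drops to a single bond.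

How high should the barrier be? The forecaster reasoned that the methoxy group would push electron density toward C7. It reasoned that the two carbonyl groups and the chlorine atom would drain density from the free double bond of partner B. The forecaster judged that this pairing would ease the climb to the transition state. It guessed a figure for the barrier from that pairing.

Which contact should be the shorter one at the transition state? The forecaster reasoned that C7 would be the nucleophilic end of partner A and that C4, remote from the methoxy group, would hang back. The forecaster expected C7-C6 to be the shorter contact and C4-C8 to be the longer one.

Where on the path should the saddle point lie? The forecaster reasoned that a strongly exothermic step with well-matched frontier orbitals would have an early transition state, and that both new bonds would still be long there.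

Now the calculation. It locates a saddle point with a single imaginary frequency of 429i cm-1, and along the path the bonds change in one stage. The path is the exo one, and at the transition state the reacting atoms form a ring of six atoms.

How long are the two contacts at that point? The optimised structure has C7-C6 at 2.14 Å at the transition state. The forecast of 2.12 Å for C7-C6 is 0.02 Å shorter than the calculated value and counts as a hit. The other new bond stands at C4-C8 at 2.32 Å. The forecast of 2.50 Å for C4-C8 is 0.18 Å longer than the calculated value. For scale, the finished ring has C7-C6 at 1.53 Å at the product end of the path and C4-C8 at 1.54 Å. Of the stretching of the two forming bonds in the imaginary mode, C4-C8 makes up 48%.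

For the next question, charges are IAO charges and bond orders are Wiberg bond orders in the IAO basis, at B3LYP-D3(BJ)/def2-SVP. How far along the path does the saddle point stand? Within partner A, the computed structure has C2-C9 with a bond order of 1.30 at the transition state, C4-C2 with a bond order of 1.55 and C9-C7 with a bond order of 1.37. The ring of partner B contributes C8-C6 with a bond order of 1.38. Between the partners stand C7-C6 with a bond order of 0.42 and C4-C8 with a bond order of 0.31. C7-C6 stands at 42% of its change in bond order, and C4-C8 stands at 32% of its change in bond order. The two forming bonds have made 37% of their change in bond order on average. The blind forecast that the transition state would be early holds: the saddle point is early.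

What remains is the energy, and with it the electronic link between the partners. What follows is electronic energy at ωB97M-V/def2-TZVP on geometries from B3LYP-D3(BJ)/def2-SVP in the gas phase, with each barrier counted from the separated molecules, wherever nothing else is named. The whole step has a reaction energy of -45.3 kcal/mol in electronic energy between the separate, relaxed molecules of the two sides at ωB97M-V/def2-TZVP//B3LYP-D3(BJ)/def2-SVP in the gas phase.

How do the frontier orbitals of the two partners face each other? Here the gap from the HOMO of partner B to the LUMO of partner A at B3LYP-D3(BJ)/def2-SVP, 7.0 eV, is larger than the gap from the HOMO of partner A to the LUMO of partner B at B3LYP-D3(BJ)/def2-SVP, 2.2 eV. How much charge has crossed at the saddle point? Partner A has given up 0.22 e of charge at the transition state, and partner B has taken up 0.22 e of charge at the transition state.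

What does it cost to bring the partners into their transition-state shapes? On this question, the electronic distortion energy of partner A at B3LYP-D3(BJ)/def2-SVP in the gas phase, 20.9 kcal/mol, is larger than that of partner B, 10.8 kcal/mol. The contact between the two shapes brings an electronic interaction energy of -22.3 kcal/mol between the two distorted partners at the transition state at B3LYP-D3(BJ)/def2-SVP in the gas phase.

How high, then, is the barrier? The first figure for the climb is a 9.3 kcal/mol barrier in electronic energy above the separated molecules at B3LYP-D3(BJ)/def2-SVP in the gas phase. The second figure is a 16.4 kcal/mol barrier in electronic energy above the separated molecules at ωB97M-V/def2-TZVP//B3LYP-D3(BJ)/def2-SVP in the gas phase. The blind forecast of 9.0 kcal/mol for the barrier in electronic energy above the separated molecules at ωB97M-V/def2-TZVP//B3LYP-D3(BJ)/def2-SVP in the gas phase lies 7.4 kcal/mol under the calculated value.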